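The bonds that have to be made and broken are read from the labelled reaction `COC(=O)[CH:8]=[N+:3]=[N-:5].C/[CH:4]=[N:6]/C>>COC(=O)[C@@H:8]1[N:3]=[N:5][N:6](C)[C@H:4]1C`. The step drawn here, read from left to right, is a 1,3-dipolar cycloaddition of a diazo compound to an imine. Two bonds are new on the product side: C8-C4 and N5-N6. No bond between labelled atoms breaks outright; C8-N3 drops to a single bond, and C4-N6 drops to a single bond. On the left stands the diazo compound `COC(=O)[CH:8]=[N+:3]=[N-:5]`, a methyl ester whose C8 carries one hydrogen, the ester carbonyl carbon and N3. In its chain of three atoms, C8, N3 and N5, the central N3 bears the formal positive charge and the terminal N5 the formal negative charge. Its partner is the imine `C/[CH:4]=[N:6]/C`, in which C4 carries one hydrogen and a methyl group, and N6 carries a methyl group. On the right stands `COC(=O)[C@@H:8]1[N:3]=[N:5][N:6](C)[C@H:4]1C`, a neutral five-membered ring of C8, N3, N5, N6 and C4, with no formal charge on N3 or N5. The one double bond of this ring lies between N3 and N5. Both C8 and C4 are drawn in the product with a defined configuration, each bearing one hydrogen.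

Reaction energies are differences between the separate, relaxed molecules of the two sides; the energies are electronic, in the gas phase; one set of geometries, optimised at B3LYP-D3(BJ)/def2-SVP, serves both levels. The reaction energy of this step is -20.1 kcal/mol at B3LYP-D3(BJ)/def2-SVP, -13.7 kcal/mol at B3LYP-D3(BJ)/def2-TZVP: a shift of +6.4 kcal/mol. For this class (68 counted steps), shifts run from +5.6 kcal/mol to +8.4 kcal/mol in eight cases of ten, with a median of +6.8 kcal/mol; among those counted, this step lies inside that span. Given a further step of the class, the reaction energy at B3LYP-D3(BJ)/def2-TZVP is estimated as the one at B3LYP-D3(BJ)/def2-SVP plus 6.8 kcal/mol; the margin is 1.6 kcal/mol (how far the span above reaches from its median); the margin is on the shift between the two levels alone, not on how accurate either level is. Worked on this step, -20.1 kcal/mol plus 6.8 kcal/mol makes -13.3 kcal/mol; the value computed at B3LYP-D3(BJ)/def2-TZVP is -13.7 kcal/mol; the difference, 0.4 kcal/mol, is inside the margin. On the same geometries the more reliable ωB97M-V/def2-TZVP gives this step a reaction energy of -22.5 kcal/mol.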